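Let us put this one on the board and take it slowly. The forecaster sees the drawn structures, the bonds that change, the level, the medium and the question asked, and it sees no number of the calculation. The reaction as drawn is `COc1ccc(C(=O)Nc2cnc3c(c2)C[N@H+:7]([C@@:2](Oc2ccccc2)(OC(C)(C)C)[O-:10])CC3(C)C)cc1Br.[O:3]=[c:6]1cccc[nH:5]1>>c1cc(c(Br)cc1C(Nc1cc2C[N:7]([C@:2](OC(C)(C)C)(Oc3ccccc3)[OH:10])CC(C)(C)c2nc1)=O)OC.c1cc[c:6]([OH:3])[n:5]c1`.

We read the left side together. N7 bears H7 and a formal positive charge. N7 is bonded to C2, and C2 carries O10 with a formal negative charge, a phenoxy group and a tert-butoxy group. In the other molecule, the pyridone, H5 is bonded to N5, and O3 is the carbonyl oxygen on C6. On the right, N7 carries neither H7 nor a charge, O10 bears the former H5, and O3 bears the former H7 as a hydroxy group on the ring. So two bonds form, O10-H5 and H7-O3, and two break, N7-H7 and N5-H5. The change drawn is a proton relay by way of 2-pyridone that turns a zwitterionic tetrahedral adduct into the neutral form.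

What would somebody make of these drawings alone? The forecaster reasoned that separated charges on neighbouring N7 and O10 were poorly stabilised in the gas phase. It reasoned that the reactant should lie high in energy and that neutralising it should be strongly downhill. The forecaster judged O10 the strongest base present and the proton on N5 fairly acidic. The forecaster pictured little reorganisation of the heavy atoms. The forecaster expected some electronic cost from disturbing the amide-like form of the pyridone, and it reasoned that the zero-point loss of the two stretching modes should offset much of that cost. The forecaster concluded with a single figure for the free-energy barrier.

The forecaster also committed itself on two lengths. The forecaster expected H5 to run ahead toward O10, and it reasoned that N5-H5 should be clearly stretched at the saddle point. H7 should be in flight there, since the forecaster thought the ammonium proton would leave only as the ring gained pyridonate character. The forecaster reasoned that this transfer was downhill too, so the forming H7-O3 bond should be fairly advanced but long; it was mistaken to link a downhill transfer with an advanced bond, since by Hammond's postulate such a transfer tends to have an early saddle point.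

Now we turn to the calculation, and the energies need their convention. A neural network potential named OrbMol v2 provided both geometries and energies. Barriers count from the minimum at the start of the path, in gas-phase free energy (298 K, 1 atm, Grimme's treatment of low modes); at the reactant end the molecules form one complex.

How high is the step? First on the board goes a reaction energy of 0.8 kcal/mol, from start to end of the path, where the products stay together as one complex. At this level, from complex to complex, that reaction energy is slightly uphill, not strongly downhill as the forecaster had guessed. Beside it we write a 4.6 kcal/mol barrier. The blind guess of 4.0 kcal/mol for the barrier ended up 0.6 kcal/mol too low. A single conformer and arrangement of the partners was followed, and a lower one is not ruled out.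

Next we ask how far the protons have moved, and for that we need one more convention. Wiberg bond orders were computed with GFN2-xTB.

We begin with the two bonds that break. The reactant has an N7-H7 separation of 1.04 Å at the reactant end of the path and N5-H5 at 1.04 Å at the reactant end of the path. The computed saddle point has N7-H7 measuring 1.18 Å at the saddle and N5-H5 at 1.51 Å at the saddle. The guess of 1.30 Å for N5-H5 came out 0.21 Å too short.

The same two bonds can be read by their bond orders as well, and the calculation finds N7-H7 with a bond order of 0.58 and N5-H5 with a bond order of 0.21. Two heavy-atom bonds belong on the board beside them, and there we write C2-O10 with a bond order of 1.08 and O3-C6 with a bond order of 1.32.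

That leaves the two bonds that form. On the product side we find O10-H5 measuring 1.00 Å at the product end of the path and H7-O3 at 0.99 Å at the path's end. Their bond orders in the saddle-point structure give O10-H5 with a bond order of 0.65 at the saddle and H7-O3 with a bond order of 0.30. The lengths in that structure complete the board, with O10-H5 of length 1.06 Å at the saddle point and H7-O3 at 1.35 Å in the transition structure. The guess of 1.35 Å for H7-O3 turned out right to the printed digit. The potential was fitted to ωB97M-V/def2-TZVPD. The energy of the saddle point was lowered by three tenths of a kcal/mol, to agree with DFT on like steps.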